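`CC[C@@:2]1(c2cc(F)cc(F)c2)[CH2:8][C:7](=O)[O:4]1>>CC[C:2](c1cc(F)cc(F)c1)=[CH2:8].O=[C:7]=[O:4]`

`CC[C@@:2]1(C2OCCO2)[CH2:8][C:7](=O)[O:4]1>>CC[C:2](C1OCCO1)=[CH2:8].O=[C:7]=[O:4]`

The two reactions drawn here belong to one class: read from left to right, each is a loss of carbon dioxide from a beta-lactone ([2+2] cycloreversion to an alkene).

Same in both reactions: the reactant is built on a four-membered lactone ring. Going round it, the ring atoms are C2, C8, C7 and O4. C2 is a quaternary carbon, C8 a methylene carbon, C7 the carbonyl carbon with its exocyclic oxygen, and O4 the ring oxygen that joins C7 back to C2. An ethyl group sits on C2 in both reactants as well. Two bonds break: C8-C7 and C2-O4. No new bond forms between atoms that were unconnected. C8-C2 rises to a double bond, and O4-C7 rises to a double bond. The ring therefore splits into two fragments. C7 and its two oxygens make up carbon dioxide, one product of each reaction. C2 and C8 make up the double bond of the alkene, the other product, with C8 as its terminal methylene end.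

One thing differs: the second substituent on C2. In the 3,5-difluorophenyl member it is a benzene ring bound through one ring carbon, with a fluorine on each of the two meta positions. In the 1,3-dioxolan-2-yl member it is a saturated ring with two oxygens, bound through the carbon that stands between those oxygens. Either way, the changed group sits directly on C2, a reacting atom, and it is still on C2 in the alkene, beside the ethyl group.

Two barriers that lie 1.0 kcal/mol or less apart count as too close to call; either member's barrier starts from the reactant at its lowest located minimum; no structure is optimised anew for either level: the geometries are those of B3LYP-D3(BJ)/def2-SVP; the kind of energy and the medium stay the same throughout: electronic energy, in the gas phase.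

The barriers at B3LYP/def2-SVP are 34.5 kcal/mol for the 3,5-difluorophenyl member and 36.3 kcal/mol for the 1,3-dioxolan-2-yl member; the 3,5-difluorophenyl member's is the lower by 1.8 kcal/mol.

At B3LYP-D3(BJ)/def2-SVP, the 3,5-difluorophenyl member has a barrier of 34.0 kcal/mol and the 1,3-dioxolan-2-yl member one of 35.1 kcal/mol: the 3,5-difluorophenyl member has the lower one, by 1.1 kcal/mol.

Going from B3LYP/def2-SVP to B3LYP-D3(BJ)/def2-SVP, the barrier of the 3,5-difluorophenyl member moves by -0.5 kcal/mol, that of the 1,3-dioxolan-2-yl member by -1.2 kcal/mol; with its sign, as the 1,3-dioxolan-2-yl member's barrier less the 3,5-difluorophenyl member's, the gap reads +1.8 kcal/mol and then +1.1 kcal/mol: a move of 0.7 kcal/mol.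

Taking the counted pairs of the class together, 196 pairs of 106 reactions, 0.7 kcal/mol is the median size of a barrier's move and 0.2 kcal/mol that of a gap's; eight of ten gaps move by 0.4 kcal/mol or less; the order that is called at B3LYP/def2-SVP, in 147 pairs, stands at B3LYP-D3(BJ)/def2-SVP in 144, is turned round in none and is too close to call in 3; this pair is one of those counted.

If a further pair of this class is in question, the gap at B3LYP/def2-SVP carries over to B3LYP-D3(BJ)/def2-SVP as it is, within 0.4 kcal/mol in eight cases of ten; a single barrier is another matter: its median move, 0.7 kcal/mol, is at least twice the gap's, 0.2 kcal/mol; the 0.4 kcal/mol comes from the spread of the gaps' moves and holds nothing of the error of either level.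

This pair's own move of the gap, 0.7 kcal/mol, lies beyond the 0.4 kcal/mol of eight in ten; the pair's order holds: the 3,5-difluorophenyl member has the lower barrier at B3LYP/def2-SVP and at B3LYP-D3(BJ)/def2-SVP.

How often such an estimate holds was counted on some computed cases of the class; for further cases it may hold less often.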